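What can the structures settle before any calculation? The step as drawn is `C/[CH:5]=[CH:3]\[NH:9][CH:1]=O>>[H]/[N:9]=[CH:3]/[CH:5](C)[CH:1]=O`. On the left, C5 carries a methyl group and is double-bonded to C3, and C3 is bonded to N9, which holds one hydrogen and the formyl group whose carbon is C1. On the right, C5 carries the methyl group and the formyl group, and N9 still holds one hydrogen. What has to change can be read straight off: C1-C5 forms, N9-C1 breaks, N9-C3 rises to a double bond, and C3-C5 drops to a single bond. So the formyl group passes from N9 to C5.

The calculation locates a saddle point at which the reacting atoms form a ring of four atoms. That saddle point and the minima on both sides were optimised at B3LYP-D3(BJ)/def2-SVP in the gas phase, and every other level here is a single point on those structures. How high does the saddle point lie? How much does that number differ from one level to the next?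

First the terms: barriers are counted from the minimum at the reactant end of the path; unless something else is named they are given in electronic energy, in the gas phase, at B3LYP-D3(BJ)/def2-SVP. For the level that supplied the structures, the calculation arrives at a barrier of 67.9 kcal/mol in electronic energy above the minimum at the reactant end of the path at B3LYP-D3(BJ)/def2-SVP in the gas phase. Is one barrier enough to quote? A single point on the same structures brings a barrier of 68.4 kcal/mol in electronic energy above the minimum at the reactant end of the path at B3LYP/def2-SVP//B3LYP-D3(BJ)/def2-SVP in the gas phase. The remaining single point comes to a barrier of 70.1 kcal/mol in electronic energy above the minimum at the reactant end of the path at M06-2X/def2-TZVP//B3LYP-D3(BJ)/def2-SVP in the gas phase.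

Now the two ends of the path, which deserve the same scrutiny. The level of the structures yields a 15.2 kcal/mol reaction energy in electronic energy between the minima at the two ends of the path at B3LYP-D3(BJ)/def2-SVP in the gas phase. The first single point stands at a 15.5 kcal/mol reaction energy in electronic energy between the minima at the two ends of the path at B3LYP/def2-SVP//B3LYP-D3(BJ)/def2-SVP in the gas phase. The second supplies a 13.2 kcal/mol reaction energy in electronic energy between the minima at the two ends of the path at M06-2X/def2-TZVP//B3LYP-D3(BJ)/def2-SVP in the gas phase.

What remains to be asked is the size of each difference in the barrier, taken in the same order. What does the dispersion term contribute? At B3LYP-D3(BJ)/def2-SVP, in electronic energy, the D3(BJ) dispersion term moves the barrier, counted from the minimum at the reactant end of the path, by 0.5 kcal/mol, which counts as about the same. And the other single point, measured against the level of the structures? Set against B3LYP-D3(BJ)/def2-SVP, M06-2X/def2-TZVP//B3LYP-D3(BJ)/def2-SVP raises the barrier, counted from the minimum at the reactant end of the path, by 2.2 kcal/mol, both in electronic energy in the gas phase.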